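`o1c([c:1]([c:4]([n:3]1)-[c:7]1[c:2](ccc[c:10]1[Cl:6])[Cl:5])[C:8](=O)[O:9]C)-c1cnn(-c2cc(ccc2)Cl)c1C(F)(F)F`

A: Start with the atoms that flank the bond C4-C7 in this molecule: `o1c([c:1]([c:4]([n:3]1)-[c:7]1[c:2](ccc[c:10]1[Cl:6])[Cl:5])[C:8](=O)[O:9]C)-c1cnn(-c2cc(ccc2)Cl)c1C(F)(F)F`.

B: Next to the axis, C2 bears a chlorine, C10 bears a chlorine, C1 bears an acyl carbon and N3 is bare. C4 belongs to an isoxazole ring and C7 to a benzene ring. The acyl carbon C8 is part of a methyl ester, with O9 carrying the methyl group.

A: What else hangs on the isoxazole?

B: Its remaining carbon holds a pyrazole ring, which bears a trifluoromethyl group and a chlorophenyl group, both far from the axis.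

A: And what does the bond C4-C7 do?

B: The motion is a biaryl-type turn through the plane.

A: Where do the geometries come from?

B: The source of both geometries and energies is a neural network potential, OrbMol v2.

A: The drawing leaves the path open. Which atoms face each other at the top, and how far does one ring swing against the other?

B: At the top C1 faces C10 and N3 faces C2. The twist of one ring against the other goes from about 80° at the outset to 3° at the top and to about 90° at the finish.

A: Does the ester sit still during all this?

B: The group joined through C8-C1 turns as well.

A: How tight do the contacts get?

B: At the top, where C1 meets C10, C8···Cl6 is down to 2.76 Å. Where N3 passes C2, N3···Cl5 closes to 2.74 Å at the top.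

A: Does the axis itself give way?

B: C4-C7 passes from 1.48 Å through 1.50 Å at the top to 1.48 Å. The angle C4-C7-C2 is 121° at the outset, 123° at the top and 121° at the finish.

A: And which dihedral angle locates the top?

B: The dihedral angle C1-C4-C7-C2 measures -177° at the top.

A: What reference did the network learn from?

B: The potential was built to copy ωB97M-V/def2-TZVPD.

A: Now the energies. What is the scale, and what does the turn cost?

B: Barriers count from the first minimum, in gas-phase electronic energy. The turn meets a barrier of 20.4 kcal/mol. The barrier comes from one starting conformer.

A: Do the two ends of the path differ?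

B: The end minus the start is 0.7 kcal/mol, too little to call one the lower.

A: What about turning the other way round?

B: One ring is symmetric about the axis in the drawing, so a turn in the opposite sense brings equivalent atoms together; it was not computed.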